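Which bonds have to be made and broken in `O=C1CC[N+:7](=[CH2:5])[N-:9]1.C[C:3]#[C:1]c1cccc(Cl)c1>>C[C:3]1=[C:1](c2cccc(Cl)c2)[N:9]2C(=O)CC[N:7]2[CH2:5]1`, and what sits at each reacting atom?

Two bonds have to be made, C5-C3 and N9-C1. No pair of atoms comes apart in this step. C5-N7 drops to a single bond, and C3-C1, the triple bond of the alkyne, is a double bond in the product. The step drawn here, read from left to right, is a 1,3-dipolar cycloaddition of an azomethine imine to an alkyne.

Take the azomethine imine. Its five-membered ring holds N7, N9, a carbonyl carbon and two methylene carbons; the carbonyl carbon is bonded to N9, and the methylene pair links that carbonyl carbon to N7. N7 bears the formal positive charge and, outside the ring, the double bond to C5, a methylene carbon with two hydrogens. N9 bears the formal negative charge.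

Now the alkyne. It is an internal one: C3 bears a methyl group and C1 a phenyl ring with a chlorine at the meta position. Read the new bonds against these ends: the methylene end C5 joins the methyl-bearing C3, and N9 joins the aryl-bearing C1.

New in the product is a second five-membered ring of N7, C5, C3, C1 and N9, which shares both nitrogens with the old ring. In it, C5 is a ring methylene, C3 and C1 are the two ends of the ring's double bond, and N7 and N9 are neutral, with the formal charges gone.

Electronic energies in the gas phase, barriers from the separated molecules; both levels on geometries from B3LYP-D3(BJ)/def2-SVP. From B3LYP/def2-SVP to B3LYP-D3(BJ)/def2-SVP this step's barrier goes from 16.1 kcal/mol to 5.9 kcal/mol: by -10.2 kcal/mol. In its class the 392 steps computed alike have a median move of -8.6 kcal/mol; eight of ten moves range from -10.1 kcal/mol to -7.3 kcal/mol: this step lies under the lower end of that span. The B3LYP-D3(BJ)/def2-SVP barrier of a next step computed alike is estimated from its B3LYP/def2-SVP barrier by adding the class's median, and 1.5 kcal/mol is the allowance: for eight of ten or more of the counted steps the allowance was enough. With no median added, this step's two barriers, 16.1 kcal/mol and 5.9 kcal/mol, are 10.2 kcal/mol apart; the median puts the sum at 7.5 kcal/mol, a distance of 1.6 kcal/mol: outside the allowance. This step belongs to the 392 steps counted.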